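What the forecaster could see was the pair of drawn molecules, the list of bonds that change, the method and the medium; what it could not see was any energy, length or bond order from the calculation. The reaction as drawn is `CC[CH:3]=[N+:5]=[N-:2].NC(=O)[CH:7]=[CH2:1]>>CC[C@@H:3]1[N:5]=[N:2][C@H:7](C(N)=O)[CH2:1]1`. In naming the two molecules, partner A is `CC[CH:3]=[N+:5]=[N-:2]`, which bears N2, C3 and N5, and partner B is `[CH2:1]=[CH:7]C(N)=O`, which bears C1 and C7. Read off the structures, C3-C1 forms and N2-C7 forms, and the product `CC[C@H:3]1[CH2:1][C@@H:7](C(N)=O)[N:2]=[N:5]1` contains a ring of five atoms in which the two nitrogen atoms remain joined to each other. C3 bears the ethyl group, C7 bears the amide group, and C1 is the unsubstituted methylene end of the alkene.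

From these structures the forecaster reasoned that the carbon end of the diazo unit would be its nucleophilic site. It thought that the ethyl group should strengthen this character. The forecaster argued that the amide group would draw electron density out of the alkene, so that the methylene end should be the most electrophilic position. The carbon-carbon contact was expected to be the leading interaction, and the forecaster pictured the nitrogen-carbon contact as the longer of the two at the saddle point. For the energy, the forecaster reasoned that an electron-rich dipole and an activated alkene should meet a moderate barrier. It thought that the cost counted from the complex would come from lost freedom of motion and from distorting both molecules. The forecaster concluded that the transition state would be early, with both new bonds expected to be still long.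

Geometry is the natural place to begin the comparison. In the optimised saddle point the reacting atoms form a ring of five atoms, with the amide carbonyl group s-cis to the reacting double bond of the alkene, and the carbon-carbon contact appears as C3-C1 measuring 2.18 Å at the transition state. On that distance, the forecast of 2.20 Å for C3-C1 was 0.02 Å too long, which counts as a hit. The other contact is found as N2-C7 measuring 2.45 Å. The forecast of 2.60 Å for N2-C7 was 0.15 Å too long, which counts as a hit. For reference, the closed ring has C3-C1 measuring 1.54 Å at the product end of the path and N2-C7 measuring 1.49 Å.

How far the electronic reorganisation has come is a separate question from the distances, and it needs a convention: charges are IAO charges and bond orders are Wiberg bond orders in the IAO basis, at B3LYP-D3(BJ)/def2-SVP. By that measure, C3-C1 has covered 37% of the way to its product bond order at the transition state, and N2-C7 has covered 22% of the way to its product bond order. Across both contacts, the two forming bonds have made 29% of their change in bond order on average. The calculation also assigns a synchronicity of 0.74 at the transition state, and the path has a single stage. Regarding the position of the saddle point along the path, the blind forecast that the transition state would be early holds: the saddle point is early.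

The energies remain, and they too need their terms fixed: unless something else is named, an energy here is a free energy (harmonic, 1 atm) at PBE0-D3(BJ)/def2-TZVP on geometries from B3LYP-D3(BJ)/def2-SVP in the gas phase, and a barrier is counted from the complex of the two partners. A decomposition of the electronic energy is available for the two molecules at the saddle point. It assigns 14.6 kcal/mol of electronic energy to distort partner A into its transition-state shape at B3LYP-D3(BJ)/def2-SVP in the gas phase. For the alkene component it yields 5.7 kcal/mol of electronic energy to distort partner B into its transition-state shape at B3LYP-D3(BJ)/def2-SVP in the gas phase. Set against these costs is an electronic interaction energy of -19.1 kcal/mol between the two distorted partners at the transition state at B3LYP-D3(BJ)/def2-SVP in the gas phase. The ring closure itself is accompanied by a -31.3 kcal/mol reaction energy in free energy (harmonic, 1 atm) between the minima at the two ends of the path at PBE0-D3(BJ)/def2-TZVP//B3LYP-D3(BJ)/def2-SVP in the gas phase. What remains is the climb itself, for which the calculation finds a barrier in free energy (harmonic, 1 atm) above the complex of the two partners at PBE0-D3(BJ)/def2-TZVP//B3LYP-D3(BJ)/def2-SVP in the gas phase that comes to 11.4 kcal/mol. Here the blind forecast of 16.0 kcal/mol for the barrier in free energy (harmonic, 1 atm) above the complex of the two partners at PBE0-D3(BJ)/def2-TZVP//B3LYP-D3(BJ)/def2-SVP in the gas phase was 4.6 kcal/mol too high.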